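Which bonds have to be made and which have to be broken, atom label by atom label, can be read from the drawing: `[C-:4]#[O+:9].CN[C:3](=O)[NH:2]N>>CN[C:3](=O)[C:4](=[O:9])[NH:2]N`. A carbon-carbon bond forms, a carbon-nitrogen bond forms, a carbon-nitrogen bond breaks and a carbon-oxygen triple bond becomes a double bond: this pattern the step shares with the other members of its class, steps that start from two molecules, all from a public data set, all recomputed at one level. Of a structure only the changing bonds, and which of them have an atom in common, decide on membership; 10 non-hydrogen atoms is the largest member's size.

Two molecules are needed here. One is carbon monoxide, `[C-:4]#[O+:9]`, with C4 joined to O9 by a triple bond; as drawn, C4 carries the formal negative charge and O9 the formal positive one. The other is `CN[C:3](=O)[NH:2]N`. Its C3 is a carbonyl carbon that bears a carbonyl oxygen, a methylamino group and N2. N2 bears one hydrogen and an amino group, and its link to C3 is the single bond that has to be given up. In the same step N2-C3 breaks, C3-C4 forms and N2-C4 forms. C4-O9 drops to a double bond, and the drawing of the product carries no formal charge on C4 or O9. In the product, `CN[C:3](=O)[C:4](=[O:9])[NH:2]N`, C3 bears C4 where it bore N2, C4 bears both C3 and N2 beside its carbonyl oxygen O9, and N2 is now an amide nitrogen on C4, so two carbonyl groups stand side by side.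

Measured from the separated molecules, the two barriers share one level, B3LYP-D3(BJ)/def2-SVP, which also gave geometries and harmonic frequencies; each gas counts as ideal, 1 atm, 298.15 K; in this class two molecules meet at the saddle point. A free energy of activation holds more than the electronic barrier: the changes in zero-point energy and thermal enthalpy, and the entropy change times minus the temperature. In free energy the barrier of this step reads 68.3 kcal/mol, in electronic energy 57.3 kcal/mol: they differ by the correction, +11.0 kcal/mol. At the saddle point the two partners travel and tumble as one body; the free motion that is lost shows in the entropy term, +11.9 kcal/mol by itself. +10.5 kcal/mol is the median correction over 66 of the class's steps, and +9.5 kcal/mol to +11.4 kcal/mol holds four in five of them; the step told here lies inside that range. Adding 10.5 kcal/mol to the electronic barrier of each of these steps gave the one in free energy to within 1.0 kcal/mol in at least four cases in five: the margin to keep. Here: 57.3 kcal/mol plus 10.5 kcal/mol makes 67.8 kcal/mol, against 68.3 kcal/mol computed: 0.5 kcal/mol apart, inside the margin. B3LYP-D3(BJ)/def2-SVP puts this step's electronic barrier too low: on the same geometries ωB97M-V/def2-TZVP gives 65.4 kcal/mol.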